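How high is the barrier of the step `C[C:4]#[N+:8][CH-:6]/[C:1](C)=[N:9]/C>>C[c:4]1[n:8][cH:6][c:1](C)[n:9]1C`, and by how much does that number differ from one level of theory to another?

C4 carries a methyl group and is triply bonded to N8, which bears the formal positive charge. C6 carries one hydrogen and the formal negative charge, and it is bonded to both N8 and C1. C1 carries a methyl group and is doubly bonded to N9, and N9 carries a methyl group of its own. C4 and N9 are the two ends of this chain. The new bond C4-N9 forms between them, so a five-membered ring closes from C4, N8, C6, C1 and N9. The product `Cc1cnc(C)n1C` carries no formal charges. The step drawn here, read from left to right, is a ring closure of a C-imidoyl nitrile ylide to an imidazole.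

Two things are open. How high is the saddle point at the level of the geometry, and what reaction energy belongs to the step? How far from those values does each further level land?

The saddle point and the minima on both sides were optimised at B3LYP-D3(BJ)/def2-SVP, and each further level here is a single point on those geometries. The level is B3LYP-D3(BJ)/def2-SVP in the gas phase and the energies are given in electronic energy, unless something else is named; a barrier is counted from the minimum at the reactant end of the path. In the calculation, the climb to the saddle point comes out as a 1.3 kcal/mol barrier in electronic energy above the minimum at the reactant end of the path at B3LYP-D3(BJ)/def2-SVP in the gas phase. The step as a whole carries a reaction energy of -62.1 kcal/mol in electronic energy between the minima at the two ends of the path at B3LYP-D3(BJ)/def2-SVP in the gas phase.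

The next level keeps the basis set of the geometry and changes the functional. This single point yields a 1.2 kcal/mol barrier in electronic energy above the minimum at the reactant end of the path at PBE0-D3(BJ)/def2-SVP//B3LYP-D3(BJ)/def2-SVP in the gas phase. For the whole step it yields a reaction energy of -69.5 kcal/mol in electronic energy between the minima at the two ends of the path at PBE0-D3(BJ)/def2-SVP//B3LYP-D3(BJ)/def2-SVP in the gas phase. Going from B3LYP-D3(BJ)/def2-SVP to PBE0-D3(BJ)/def2-SVP//B3LYP-D3(BJ)/def2-SVP, in electronic energy in the gas phase, moves the barrier, counted from the minimum at the reactant end of the path, by 0.0 kcal/mol, which counts as about the same.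

The next functional comes with two basis sets in turn. The first of these single points returns a 2.0 kcal/mol barrier in electronic energy above the minimum at the reactant end of the path at M06-2X/6-311+G(d,p)//B3LYP-D3(BJ)/def2-SVP in the gas phase. For the whole step it returns a reaction energy of -67.0 kcal/mol in electronic energy between the minima at the two ends of the path at M06-2X/6-311+G(d,p)//B3LYP-D3(BJ)/def2-SVP in the gas phase. Going from B3LYP-D3(BJ)/def2-SVP to M06-2X/6-311+G(d,p)//B3LYP-D3(BJ)/def2-SVP, in electronic energy in the gas phase, moves the barrier, counted from the minimum at the reactant end of the path, by 0.7 kcal/mol, which counts as about the same. The second single point returns a 2.4 kcal/mol barrier in electronic energy above the minimum at the reactant end of the path at M06-2X/def2-TZVP//B3LYP-D3(BJ)/def2-SVP in the gas phase. Its value for the whole step is a reaction energy of -66.7 kcal/mol in electronic energy between the minima at the two ends of the path at M06-2X/def2-TZVP//B3LYP-D3(BJ)/def2-SVP in the gas phase. Going from B3LYP-D3(BJ)/def2-SVP to M06-2X/def2-TZVP//B3LYP-D3(BJ)/def2-SVP, in electronic energy in the gas phase, raises the barrier, counted from the minimum at the reactant end of the path, by 1.1 kcal/mol.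

The last functional also comes with two basis sets. Its first single point brings a 1.4 kcal/mol barrier in electronic energy above the minimum at the reactant end of the path at ωB97X-D/6-311+G(d,p)//B3LYP-D3(BJ)/def2-SVP in the gas phase. The whole step then carries a reaction energy of -67.4 kcal/mol in electronic energy between the minima at the two ends of the path at ωB97X-D/6-311+G(d,p)//B3LYP-D3(BJ)/def2-SVP in the gas phase. Going from B3LYP-D3(BJ)/def2-SVP to ωB97X-D/6-311+G(d,p)//B3LYP-D3(BJ)/def2-SVP, in electronic energy in the gas phase, moves the barrier, counted from the minimum at the reactant end of the path, by 0.1 kcal/mol, which counts as about the same. Its second single point brings a 1.7 kcal/mol barrier in electronic energy above the minimum at the reactant end of the path at ωB97X-D/def2-TZVP//B3LYP-D3(BJ)/def2-SVP in the gas phase. The whole step there carries a reaction energy of -67.1 kcal/mol in electronic energy between the minima at the two ends of the path at ωB97X-D/def2-TZVP//B3LYP-D3(BJ)/def2-SVP in the gas phase. Going from B3LYP-D3(BJ)/def2-SVP to ωB97X-D/def2-TZVP//B3LYP-D3(BJ)/def2-SVP, in electronic energy in the gas phase, moves the barrier, counted from the minimum at the reactant end of the path, by 0.4 kcal/mol, which counts as about the same.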